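Which bonds have to be made and broken in `C=CC[N+:4](=[CH2:6])[O-:5].C[C:9]#[C:1]C=O>>C=CC[N:4]1[CH2:6][C:9](C)=[C:1](C=O)[O:5]1`?

As drawn, from left to right, this step is a 1,3-dipolar cycloaddition of a nitrone to an alkyne.

Two bonds form, C6-C9 and O5-C1. No bond breaks: C6-N4 drops to a single bond, and C9-C1 drops to a double bond.

What does the nitrone `C=CC[N+:4](=[CH2:6])[O-:5]` bring to these bonds? Its nitrogen N4 carries an allyl group and the formal positive charge. N4 is double-bonded to C6, a methylene end with two hydrogens, and single-bonded to O5, which carries the formal negative charge.

What does the alkyne `C[C:9]#[C:1]C=O` bring? Its triple bond joins C9 and C1. C9 bears a methyl group, C1 bears an aldehyde group, and neither of the two carbons has a hydrogen.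

What stands in the product `C=CC[N:4]1[CH2:6][C:9](C)=[C:1](C=O)[O:5]1`? A five-membered ring runs through N4, C6, C9, C1 and O5. N4 and O5 carry no formal charge there, and C6 is a ring methylene between N4 and C9.

Nothing was optimised in a solvent model: the gas-phase geometries are kept, and the energy in such a model is computed on them as they are; every barrier is taken from the separated molecules; every barrier here is an electronic energy at B3LYP-D3(BJ)/def2-SVP.

This step's barrier stands at 3.0 kcal/mol in the gas phase and at 4.2 kcal/mol in a conductor-like polarizable continuum model of toluene: a change of +1.2 kcal/mol.

With 474 steps of this class counted, the shift of the barrier has +2.1 kcal/mol as its median and +1.3 kcal/mol to +2.7 kcal/mol as the span of eight in ten; this step, itself counted, lies below that span.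

As for a further step of this class, the estimate of the barrier in the conductor-like model of toluene is the value in the gas phase plus 2.1 kcal/mol; that estimate has a margin of 0.8 kcal/mol, the span's greatest distance from the median; the margin speaks of the shift alone and leaves open whether the continuum model is right.

For the step at hand, 3.0 kcal/mol plus 2.1 kcal/mol gives 5.1 kcal/mol, and the calculation in the conductor-like model of toluene has 4.2 kcal/mol, a distance of 0.9 kcal/mol, outside the margin; with nothing added the gap would be 1.2 kcal/mol. This step's gas-phase barrier is better taken from ωB97M-V/def2-TZVP, which on the same geometries gives 10.4 kcal/mol.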